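`N/[CH:7]=[C:5](/N)[CH:4](O)[C:9](=O)O>>N[CH:7]([C:9](=O)O)/[C:5](N)=[CH:4]\O`

As drawn, the reactant is a chain with a carbon-carbon double bond that bears two amino groups, joined to a carbon that holds a hydroxyl group and a carboxylic acid group. The acid group changes its place on the chain: C9-C7 forms and C4-C9 breaks, and the product is drawn with the double bond at the other side of the middle carbon.

Reactant end of the path, transition state, product end: in that order, the labelled atoms' IAO charges, at B3LYP-D3(BJ)/def2-SVP, in e: C9 0.51, 0.43, 0.50; C4 0.05, 0.00, 0.00; C5 0.01, 0.23, 0.03; C7 -0.08, -0.08, -0.04.

C5 is the middle carbon of the three-carbon chain and bears an amino group; in the calculation, C5 is more positive at the transition state than at either end of the path: by 0.22 e than at the reactant end, by 0.20 e than at the product end.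

Taken together, the labelled atoms bear more charge, whatever its sign, at the transition state than at either end of the path.

Again reactant end, transition state, product end of the path: the Wiberg orders (IAO basis, at B3LYP-D3(BJ)/def2-SVP) of the bonds that change: C9-C7 0.02, 0.67, 0.93; C4-C9 0.93, 0.68, 0.02; C4-C5 0.96, 1.03, 1.72; C5-C7 1.71, 1.07, 0.96.

C9 is the carbon of the carboxylic acid group, C7 the chain end with an amino group, and C4 the chain end with the hydroxyl group. With C5 they make up the ring of four reacting atoms at the transition state, and of the bonds that form or break, C9-C7, which forms, has come furthest at the transition state, 71% of its change in bond order, and C4-C9, which breaks, least, 28%.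

A synchronicity of 1 would mean that the bonds that form or break (C9-C7 and C4-C9) have all gone through the same share of their change in bond order at the transition state; it is 0.56, and the bonds that only change their order are not counted in it.

Both bonds of C5 within the chain, the one to the hydroxyl-bearing carbon and the one to the amino-bearing chain end, are among the changing bonds.

Added up over the changing bonds that end at one atom, the Wiberg orders at the reactant end of the path, at the transition state and at the product end come to: C5 (C4-C5 and C5-C7): 2.67, 2.10, 2.68, lowest at the transition state.

Lowest at the transition state, by 0.10 or more against both ends, in 84, neither lowest nor highest by that much in 15, highest in 1: that is how the sum of the orders of an atom's changing bonds stands in every 100 labelled carbon and hydrogen atoms, in the steps computed for this set as this one was, that have two or more such bonds and are more positive at the transition state than at either end of the path; C5 is among the 84 with the lowest sum at the transition state.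

For the passage of the carboxylic acid group from C4 to C7 the calculation gives a 55.3 kcal/mol barrier in electronic energy above the minimum at the reactant end of the path at ωB97M-V/def2-TZVP//B3LYP-D3(BJ)/def2-SVP in the gas phase.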